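`C/[C:7](C1OCCO1)=[S+:9]\[O-:4].FC(F)(F)[C:2]#[CH:5]>>C[C@@:7]1(C2OCCO2)[S:9][O:4][CH:5]=[C:2]1C(F)(F)F`

`C/[C:7](c1ccccc1Cl)=[S+:9]\[O-:4].FC(F)(F)[C:2]#[CH:5]>>C[C@@:7]1(c2ccccc2Cl)[S:9][O:4][CH:5]=[C:2]1C(F)(F)F`

The pair shown is made of two reactions of a single class: from left to right as drawn, a 1,3-dipolar cycloaddition of a sulfine (a thiocarbonyl oxide) to an alkyne each time.

The single change between the two reactions is the group on C7: the 1,3-dioxolan-2-yl member carries a 1,3-dioxolan-2-yl ring there, the 2-chlorophenyl member a 2-chlorophenyl ring. On the left-hand side of each member stand two molecules. One is the sulfine, in which C7 bears a methyl group and the varied group and is double-bonded to S9; S9 carries a formal positive charge and is bonded to O4, which carries a formal negative charge. The other is the alkyne, with a triple bond between C2 and C5; C2 bears a trifluoromethyl group and C5 a hydrogen. On the right-hand side of each member stands one molecule, a ring of five atoms running C7, S9, O4, C5, C2 and back to C7, with no formal charges. Two bonds form, C7-C2 and O4-C5, and these close the ring. C7-S9 drops to a single bond. C2-C5 is a double bond on the right-hand side, so one bond of the triple bond is gone. In both members the varied group sits on C7, an atom whose bonds change, on each side of the reaction. In the 1,3-dioxolan-2-yl member it is attached through the ring carbon between its two oxygens; in the 2-chlorophenyl member the chlorine stands on the ring carbon next to the one attached to C7.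

Gas phase and electronic energy are common to the four reaction energies; for both members the reaction energy is taken between the separate, relaxed molecules of the two sides, right-hand side less left-hand side; the same structures, those optimised at B3LYP-D3(BJ)/def2-SVP, are used at both levels; which member has the lower, that is the more negative, reaction energy is said only for differences above 1.0 kcal/mol. Taken at B3LYP/def2-SVP, the reaction energy is -65.0 kcal/mol in the 1,3-dioxolan-2-yl member's case and -57.6 kcal/mol in the 2-chlorophenyl member's; the difference comes to 7.4 kcal/mol, and the lower value belongs to the 1,3-dioxolan-2-yl member. At B3LYP-D3(BJ)/def2-SVP the 1,3-dioxolan-2-yl member shows a reaction energy of -73.1 kcal/mol, the 2-chlorophenyl member one of -67.1 kcal/mol: the 1,3-dioxolan-2-yl member is lower in reaction energy by 6.0 kcal/mol. Subtracting the 1,3-dioxolan-2-yl member's reaction energy from the 2-chlorophenyl member's gives the energy of a formal exchange: the 2-chlorophenyl member's reaction forwards, the 1,3-dioxolan-2-yl member's backwards. The 1,3-dioxolan-2-yl member's reaction energy shifts by -8.1 kcal/mol between B3LYP/def2-SVP and B3LYP-D3(BJ)/def2-SVP; the 2-chlorophenyl member's shifts by -9.5 kcal/mol: the difference goes from +7.4 kcal/mol to +6.0 kcal/mol, a change of 1.4 kcal/mol. In this class, where 566 pairs of 461 reactions are counted, the median sizes are 8.4 kcal/mol for the shift of a reaction energy and 0.7 kcal/mol for the change of a difference; in eight pairs out of ten the change stays at 1.3 kcal/mol or less; of 429 pairs with a lower member at B3LYP/def2-SVP, that member is still the lower at B3LYP-D3(BJ)/def2-SVP in 390, the other one in 1, and the call is too close in 38; this pair is part of that count. In the case of one more pair from this class, the difference at B3LYP-D3(BJ)/def2-SVP can be put equal to the one at B3LYP/def2-SVP, a rule that is off by 1.3 kcal/mol or less eight times out of ten; the ranking is kept in 390 of 429 ranked pairs; for a single reaction energy the median shift is 8.4 kcal/mol, two times the difference's 0.7 kcal/mol or more; the 1.3 kcal/mol reflects how the differences scatter, not how accurate either level is. In this pair the difference changes by 1.4 kcal/mol, outside the rule's 1.3 kcal/mol; the ranking is the same both times: the 1,3-dioxolan-2-yl member lies lower at B3LYP/def2-SVP and at B3LYP-D3(BJ)/def2-SVP.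

How often such an estimate holds was counted on some computed cases of the class; for further cases it may hold less often.

A basis as small as def2-SVP describes oxidised sulfur poorly. B3LYP-D3(BJ)/def2-SVP puts the reaction energies too low: on the same geometries ωB97M-V/def2-TZVP gives -60.2 kcal/mol for the 1,3-dioxolan-2-yl member and -56.1 kcal/mol for the 2-chlorophenyl member.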